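The bonds that have to be made and broken are named by the atom labels of the reaction as drawn, `c1coc([C@@:1]23[CH:6]=[CH:3][C@@H:8]([CH:11]=[CH:10]2)[CH2:4][CH2:9]3)c1>>c1coc(-[c:1]2[cH:6][cH:3][cH:8][cH:11][cH:10]2)c1.[CH2:4]=[CH2:9]`. The step drawn here, read from left to right, is a retro-Diels-Alder loss of an alkene from a bicyclooctadiene to an arene. C1-C9 and C8-C4 are the two bonds that break. The reactant, `c1coc([C@:1]23[CH:10]=[CH:11][C@H:8]([CH:3]=[CH:6]2)[CH2:4][CH2:9]3)c1`, is a bicyclic hydrocarbon skeleton with a furan ring as its one substituent. Its bridgeheads are C1 and C8, and three bridges of two carbons join them: C6 and C3, linked by a drawn double bond; C10 and C11, linked by another drawn double bond; and C9 and C4, two methylene carbons linked by a single bond. C1 is joined to C6, C10 and C9, and its fourth bond goes to the furan ring, at the ring carbon next to the oxygen. C8 is joined to C3, C11 and C4, and its fourth bond goes to a hydrogen. C6, C3, C10 and C11 each bear one hydrogen. C1 and C8 are the two stereocentres drawn. Between atoms that stand apart in the reactant, no new bond is made. The furan ring stands outside the labelled atoms and is drawn alike on both sides of the arrow. C4-C9 rises to a double bond, which gives ethylene, `C=C`, with two hydrogens on each of its carbons. The remaining changes lie in the six-membered ring made up of C1, C6, C3, C8, C11 and C10: C1-C6, C1-C10, C3-C8 and C8-C11 gain double-bond character, and C6-C3 and C11-C10, the two drawn double bonds, give up part of theirs. In the product, `[cH:8]1[cH:3][cH:6][c:1](-c2ccco2)[cH:10][cH:11]1`, that ring is a benzene ring carrying the furan ring at C1 and a hydrogen at C8. Both barriers count from the reactant at its lowest located minimum, at B3LYP-D3(BJ)/def2-SVP, with geometries and harmonic frequencies of that level, as an ideal gas at 298.15 K and 1 atm; in this class one molecule passes through the saddle point. From electronic to Gibbs free energy a barrier adds three changes: zero-point energy, thermal enthalpy, and entropy times minus the temperature. A correction of -2.7 kcal/mol leads from 24.7 kcal/mol in electronic energy to 22.0 kcal/mol in free energy. The entropy term alone comes to -0.6 kcal/mol: a single molecule keeps its translation and nearly all its rotation on the way to the saddle point. In the 113 reactions counted for this class the median correction is -3.0 kcal/mol, four in five from -3.4 kcal/mol to -2.7 kcal/mol; here it lies at the upper end of that range. A margin of 0.4 kcal/mol around the electronic barrier less 3.0 kcal/mol took in at least four in five of these reactions: keep it for a further reaction. 24.7 kcal/mol less 3.0 kcal/mol leaves 21.7 kcal/mol; computed: 22.0 kcal/mol; the gap, 0.3 kcal/mol, lies inside the margin. On the same geometries the more reliable ωB97M-V/def2-TZVP gives this step an electronic barrier of 32.6 kcal/mol.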